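In `COC[CH:3]=[CH2:7].Fc1c(F)c(F)c([C:5](=[O:6])[O:2][OH:4])c(F)c1F>>COC[C@H:3]1[CH2:7][O:4]1.Fc1c(F)c(F)c([C:5]([OH:6])=[O:2])c(F)c1F` three bonds have to be made, C7-O4, C3-O4 and H4-O6, and two have to be broken, O4-H4 and O4-O2. In the peracid `[O:6]=[C:5]([O:2][OH:4])c1c(F)c(F)c(F)c(F)c1F`, O4 is bonded to O2 and H4. On the product side it bridges C3 and C7, and the former H4 sits on O6.

The step drawn here, read from left to right, is an epoxidation of an alkene by a peracid (the Prilezhaev reaction).

What becomes of the remaining bonds among the named atoms? C7-C3 drops to a single bond. C5-O6 drops to a single bond as well, and O2-C5 rises to a double bond. The alkene `[CH2:7]=[CH:3]COC` thus becomes `COC[C@H:3]1[CH2:7][O:4]1`, which holds a three-membered ring of two carbons and one oxygen. The peracid becomes the carboxylic acid `[O:2]=[C:5]([OH:6])c1c(F)c(F)c(F)c(F)c1F`. The methoxymethyl group is attached to C3 on both sides, and the pentafluorophenyl ring is attached to C5 on both sides.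

Where do the energies come from? The saddle point and the minima on both sides were optimised at B3LYP-D3(BJ)/def2-SVP. The levels B3LYP/6-31G(d) and M06-2X/6-31G(d) enter as single points on those geometries. This leaves three questions: how high is the barrier at the geometry's own level, what do the other two levels give, and how far apart do the numbers lie?

Barriers are counted from the separated molecules; unless something else is named they are given in electronic energy, in the gas phase, at B3LYP-D3(BJ)/def2-SVP.

The step faces a barrier in electronic energy above the separated molecules at B3LYP-D3(BJ)/def2-SVP in the gas phase that comes to 9.0 kcal/mol. The next single point gives it a barrier in electronic energy above the separated molecules at B3LYP/6-31G(d)//B3LYP-D3(BJ)/def2-SVP in the gas phase that comes to 12.5 kcal/mol. The remaining single point gives it a barrier in electronic energy above the separated molecules at M06-2X/6-31G(d)//B3LYP-D3(BJ)/def2-SVP in the gas phase that comes to 21.1 kcal/mol.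

What separates the two sides of the reaction? The calculation returns a reaction energy in electronic energy between the separate, relaxed molecules of the two sides at B3LYP-D3(BJ)/def2-SVP in the gas phase that comes to -49.8 kcal/mol. Next comes a reaction energy in electronic energy between the separate, relaxed molecules of the two sides at B3LYP/6-31G(d)//B3LYP-D3(BJ)/def2-SVP in the gas phase that comes to -48.7 kcal/mol. The third answer is a reaction energy in electronic energy between the separate, relaxed molecules of the two sides at M06-2X/6-31G(d)//B3LYP-D3(BJ)/def2-SVP in the gas phase that comes to -56.6 kcal/mol.

How far does each single-point barrier lie from the one at the geometry's own level? Going from B3LYP-D3(BJ)/def2-SVP to B3LYP/6-31G(d)//B3LYP-D3(BJ)/def2-SVP, in electronic energy in the gas phase, raises the barrier, counted from the separated molecules, by 3.5 kcal/mol. For the remaining level, going from B3LYP-D3(BJ)/def2-SVP to M06-2X/6-31G(d)//B3LYP-D3(BJ)/def2-SVP, in electronic energy in the gas phase, raises the barrier, counted from the separated molecules, by 12.1 kcal/mol.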